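`C[C:3]1(C)[CH:9]=[CH:2][CH:6]=[C:5](C2CCC2)[S:8]1`

Notes on this one, for later use. Groups come first. C3 is the saturated ring carbon: it carries two methyl groups and is bonded to S8 and C9. C5, the other ring neighbour of S8, carries a cyclobutyl ring and is bonded to C6. C9, C2 and C6 each carry one hydrogen. Drawn out, the step is `C[C:3]1(C)[CH:9]=[CH:2][CH:6]=[C:5](C2CCC2)[S:8]1>>C[C:3](C)=[CH:9]/[CH:2]=[CH:6]\[C:5](C1CCC1)=[S:8]`.

As drawn, from left to right, this step is a six-electron ring opening of a 2H-thiopyran, in which the bond from sulfur to the saturated ring carbon breaks, to an open-chain thiocarbonyl compound with a cis middle double bond.

Now the two sides against each other. S8-C3 breaks. S8-C5 rises to a double bond, C3-C9 rises to a double bond, and C2-C6 rises to a double bond. C9-C2 and C6-C5 each drop to a single bond. On the right, S8 is bonded to C5 alone, C3 keeps both methyl groups, and the cyclobutyl ring stays on C5.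

From the structures one would expect a concerted process with a single transition state and no intermediate. The path should run in one stage. The forecaster reasoned that the two methyl groups on C3 should make S8-C3 a weak tertiary bond. The forecaster assumed that the cyclobutyl ring on C5 would have little effect on the barrier. The forecaster judged that a carbon-sulfur double bond would be a poor partner, so the open chain should lie well above the ring. The forecaster concluded that such an uphill step should have a late transition state, placed toward the product end. For the height, the forecaster started from the oxygen analogues. The forecaster argued that the weaker driving force with sulfur should raise the barrier and that the tertiary bond should lower it.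

Now the calculation. What follows is electronic energy at B3LYP-D3(BJ)/def2-SVP in the gas phase, with each barrier counted from the minimum at the reactant end of the path, wherever nothing else is named. The bond orders are of Wiberg's kind, in the IAO basis. The bond to watch is S8-C3.

On the climb, for S8-C3: once 23% of the stretch of the path in which the bonds change lies behind, the electronic energy at B3LYP-D3(BJ)/def2-SVP in the gas phase has come to 13.9 kcal/mol above the minimum at the reactant end of the path; S8-C3 measures 2.16 Å (bond order 0.80).

Where does the transition state lie? The transition state is reached at 69% of the stretch of the path in which the bonds change. On its place along the breaking bond: the blind forecast that the transition state would be late holds: at the transition state the breaking bond stands at 73% of its change in bond order; under 40% counts as early and over 60% as late, so it is late; the per cent of the stretch measures something else, the place on the way. The blind forecast that the path would run in one stage holds: the path runs in one stage.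

How high is that saddle point? The climb comes to a barrier of 31.7 kcal/mol in electronic energy above the minimum at the reactant end of the path at ωB97M-V/def2-TZVP//B3LYP-D3(BJ)/def2-SVP in the gas phase. The path's own value is a barrier of 23.5 kcal/mol in electronic energy above the minimum at the reactant end of the path at B3LYP-D3(BJ)/def2-SVP in the gas phase. The blind forecast of 28.0 kcal/mol for the barrier in electronic energy above the minimum at the reactant end of the path at B3LYP-D3(BJ)/def2-SVP in the gas phase turned out 4.5 kcal/mol too high.

Back to S8-C3: once 98% of the stretch of the path in which the bonds change lies behind, the electronic energy at B3LYP-D3(BJ)/def2-SVP in the gas phase has come to 21.8 kcal/mol above the minimum at the reactant end of the path; S8-C3 measures 2.88 Å (bond order 0.09).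

From the point at 98% of that stretch the energy has 4.3 kcal/mol yet to fall to the minimum at the product end of the path. The step as a whole carries a reaction energy of 17.5 kcal/mol in electronic energy between the minima at the two ends of the path at B3LYP-D3(BJ)/def2-SVP in the gas phase.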